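`C[C:9](=[O:5])/[C:6](c1ccncc1)=[C:8](/C)[CH3:7]`

Start with the groups around the reacting atoms. C9 is a carbonyl carbon with O5 on it, a methyl group beside it and C6 as its other neighbour. C6 carries a pyridine ring, joined through the ring carbon opposite the ring nitrogen, and is double-bonded to C8. C8 carries two methyl groups, and one of them, C7, holds H7. The step as drawn is `C[C:9](=[O:5])/[C:6](c1ccncc1)=[C:8](/C)[CH3:7]>>C/[C:9]([OH:5])=[C:6](\c1ccncc1)[C:8](C)=[CH2:7]`. As drawn, from left to right, this step is a [1,5] sigmatropic shift of hydrogen from a methyl group, cis to the carbonyl group, to the oxygen of an enone or enal, giving a dienol.

The left-hand molecule is a ketone, with its carbon-carbon double bond right next to the carbonyl group. The right-hand molecule has no carbonyl group: it is an open-chain dienol, an isomer of the ketone, with a hydroxyl group on one end of its diene. H7 passes from C7 to O5, which makes H7-O5 the new bond and H7-C7 the lost one. C7-C8 rises to a double bond, and C7 becomes a methylene end. C6-C9 rises to a double bond as well. C8-C6 drops to a single bond, and this bond now links the two carbon-carbon double bonds of the diene. C9-O5 drops to a single bond, and O5 is the hydroxyl oxygen on C9.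

All energies are electronic energies in the gas phase; reaction energies are differences between the reactant and the product, each at its lowest located minimum; both levels are run on one set of geometries, from B3LYP-D3(BJ)/def2-SVP. The reaction energy of this step is 6.3 kcal/mol at M06-2X/def2-TZVP, 8.4 kcal/mol at ωB97M-V/def2-TZVP, a shift of +2.1 kcal/mol. In this class, with 153 steps counted, the shift has its median at +1.8 kcal/mol; +1.5 kcal/mol to +2.0 kcal/mol holds eight of ten; among those counted, this step lies over that span. As to a further step of the class, the reaction energy at ωB97M-V/def2-TZVP is estimated as the one at M06-2X/def2-TZVP plus 1.8 kcal/mol, usually to within 0.3 kcal/mol, that span's farthest reach from its median; it is the shift's spread that the margin measures: how near either level comes to the true value is another matter. Worked on this step, 6.3 kcal/mol plus 1.8 kcal/mol makes 8.1 kcal/mol, where ωB97M-V/def2-TZVP gives 8.4 kcal/mol; the difference, 0.3 kcal/mol, is inside the margin; since the margin is the span's longer side, a step beyond the end nearer the median can still lie inside it.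

How often such an estimate holds was counted on some computed cases of the class; for further cases it may hold less often.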